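`N(C)(c1cc[c:5]([cH:2][cH:4]1)OC(F)(F)F)/C(S)=C1/C(c2cc(ccc2N(C)C1=O)Cl)=O.[CH3:8]`

What barrier and what C2-C8 distance at the transition state belong to the step `N(C)(c1cc[c:5]([cH:2][cH:4]1)OC(F)(F)F)/C(S)=C1/C(c2cc(ccc2N(C)C1=O)Cl)=O.[CH3:8]>>c12c(C(=O)/C(=C(/N(C)C3C=C[C:5]([C@@H:2]([CH:4]=3)[CH3:8])OC(F)(F)F)S)C(=O)N1C)cc(Cl)cc2`? The forecaster could see the structures and the bonds that change, and it could see no number of the calculation.

The step is an attack of a small carbon radical on a ring carbon of a six-membered aromatic ring. C2 is a ring carbon bearing one hydrogen, flanked by C4 and C5, and C5 bears the trifluoromethoxy group. In the product C2 carries the methyl carbon C8 as well as its hydrogen.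

The forecaster reasoned that the step would give up the aromatic character of the ring in return for a new carbon-carbon bond. It expected an early transition state and a barrier close to that for a methyl radical adding to benzene. The forecaster expected the new radical to spread over C5, C4 and the ring carbon para to C2. It thought the ring nitrogen would offer little stabilisation, because its ring carbon would sit on a node of that system. It expected slight stabilisation from the trifluoromethoxy oxygen on C5. It thought these effects should bring the barrier only slightly below that for benzene. It reasoned that the large substrate would also attract the incoming methyl radical by dispersion, which would bring the apparent barrier down a little further. The forecaster expected the early transition state to leave the forming bond long, with only slight pyramidalisation at C2 and at the methyl carbon. The forecaster concluded with one value for the barrier and one for the C2-C8 distance.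

Behind the structures and energies stands the neural network potential OrbMol v2. The measure is gas-phase electronic energy, from the separate molecules.

The step has a barrier of 7.5 kcal/mol; the blind forecast of 7.5 kcal/mol for the barrier turned out right to the printed digit. The two sides of the step differ by a reaction energy of -17.6 kcal/mol between the separated, relaxed molecules of both sides. The path started from a single initial conformer.

Now the geometry around C2. The two ring bonds at this carbon measure C2-C5 at 1.38 Å at the start of the path and C4-C2 at 1.38 Å at the reactant end. The same two bonds then measure C2-C5 at 1.41 Å in the transition structure and C4-C2 at 1.41 Å at the saddle point. On the other side of the step they measure C2-C5 at 1.49 Å at the path's product end and C4-C2 at 1.49 Å in the path's last minimum.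

The new bond measures C2-C8 at 1.55 Å at the end of the path. The distance that the question asked for is C2-C8 at 2.16 Å at the saddle; the forecast of 2.30 Å for C2-C8 proved 0.14 Å too long. The potential aims to copy ωB97M-V in def2-TZVPD. To agree with DFT on similar steps, the energy of the separated reactants was raised by four tenths of a kcal/mol.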